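Student: Which bonds have to be made and broken in `FC(F)(F)[C:4]([CH:9]=[CH2:3])=[N+:1]=[N-:5]>>FC(F)(F)[C:4]1=[CH:9][CH2:3][N:5]=[N:1]1`, and what barrier does the step have?

Tutor: The one bond to be made is C3-N5, and the drawing breaks none. As drawn, from left to right, this step is a 1,5-electrocyclisation of a vinyldiazo compound to a 3H-pyrazole. In the reactant, C4 carries the trifluoromethyl group, the vinyl group through C9, and the diazo unit. N1 is the inner nitrogen of that unit, positive as drawn, and N5 is its terminal nitrogen, negative as drawn. The vinyl group ends in the methylene carbon C3, doubly bonded to C9. C3, C9, C4, N1 and N5 make a chain of five atoms, and C3-N5 joins its two ends. C3-C9 and C4-N1 drop to single bonds, and C9-C4 rises to a double bond. The product is a neutral five-membered ring in which C3 bears two hydrogens and N5, and N5 bears C3 beside its double bond to N1.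

Counted from the reactant at its lowest located minimum: electronic energies, gas phase, geometries from B3LYP-D3(BJ)/def2-SVP throughout. 29.3 kcal/mol at M06-2X/def2-TZVP, 25.8 kcal/mol at ωB97M-V/def2-TZVP: this step's barrier moves by -3.5 kcal/mol between the two. The class's own record, 65 steps computed alike: a median move of -3.4 kcal/mol, eight of ten from -3.8 kcal/mol to -3.0 kcal/mol: this step lies inside that span. Add the class's median to a barrier at M06-2X/def2-TZVP: in eight of ten or more of these steps the sum lay within 0.4 kcal/mol of the barrier at ωB97M-V/def2-TZVP; on a next step of the class allow for as much. Taken as it is, this step's barrier at M06-2X/def2-TZVP misses the one at ωB97M-V/def2-TZVP by 3.5 kcal/mol; the class's median added gives a sum of 25.9 kcal/mol, 0.1 kcal/mol away: within the allowance. This step is one of the 65 steps counted.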